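`c1([O:2][c:4]2[c:9]([cH:5]c(Cl)cc2)-[c:1]2[cH:6][nH]n[c:8]2[CH3:10])c(cc(S(Nc2sccn2)(=O)=O)cc1)F`

Start with the rings: a benzene ring carries a pyrazole ring, five-membered with two adjacent nitrogens, through a single bond between C9 and C1. That same benzene ring is joined through the ether oxygen O2 to a second benzene ring, which bears a fluorine and a sulfonamide leading to a thiazole.

`c1([O:2][c:4]2[c:9]([cH:5]c(Cl)cc2)-[c:1]2[cH:6][nH]n[c:8]2[CH3:10])c(cc(S(Nc2sccn2)(=O)=O)cc1)F`

What moves here? The step is a biaryl-type turn through the plane. The bond in question is C1-C9, with the pyrazole at one end and the chlorinated benzene ring at the other. The origin of both geometries and energies is a neural network potential named OrbMol v2. What sits around that bond? Next to the axis, C4 bears an ether oxygen, C5 bears a hydrogen, C8 bears a methyl group and C6 bears a hydrogen. In the flat form C8 lines up with C5, and C6 with C4. A second flat form, C8 beside C4, was left out.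

With only the drawing and the motion to go on, the forecaster judged this the kinder of the two flat arrangements, since the methyl group met the small H5, H6 sat beside the ether oxygen, and the far worse pairing of methyl against aryloxy was avoided. The forecaster reasoned that the five-membered ring splayed its outer bonds outward, which relieved the contacts compared with a biphenyl. The contact of H6 with O2 seemed cheap to the forecaster, perhaps even mildly attractive given that somewhat polarised pyrazole hydrogen, and that left methyl against H5 as the main penalty. The forecaster counted regained conjugation between the rings as a partial offset, and supposed that a stretching bond and opening angles would soften the cost further. The start, the forecaster decided, had to be clearly twisted, with the methyl group and the ether oxygen both pushing the rings apart. Any folding of the aryloxy ring towards the pyrazole face would have to loosen on the way, the forecaster added, and that would cost slightly more, yet the forecaster still settled on a modest barrier.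

Now for the calculation. Before the turn the twist about C1-C9 is about 40°, at the transition state 0°, after the turn about 40°. How did the first call hold up? On the twist at the start the forecaster said 52°, which is about 12° too wide. At the saddle point the torsion angle C8-C1-C9-C4 comes to 180°. What happens along the axis itself? C1-C9 is 1.47 Å at all three points. The angle C8-C1-C9 reads 129° in the transition structure, against 128° before the turn and 128° after the turn. Which atoms meet as the rings pass? On the edge where C8 faces C5, the closest contact at the saddle point is H10···H5 at 2.12 Å. On the edge where C6 faces C4, the closest contact at the transition state is H6···O2 at 2.23 Å.

Barriers count from the first minimum, as gas-phase electronic energy. The turn passes through a saddle point 1.7 kcal/mol above the start. The path was traced from a single initial conformer. How did the forecast do on the barrier? The guess for the barrier, 4.0 kcal/mol, turned out 2.3 kcal/mol too high. The potential imitates ωB97M-V with def2-TZVPD. And the far side of the turn? End minus start comes to 0.1 kcal/mol, and the two count as level.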